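The drawing to read is `[N-:7]=[N+:3]=[O:9].COc1ccccc1C[C:8]#[CH:2]>>COc1ccccc1C[c:8]1[n:7][n:3][o:9][cH:2]1`. The step drawn here, read from left to right, is a 1,3-dipolar cycloaddition of nitrous oxide to an alkyne. In the alkyne `[CH:2]#[C:8]Cc1ccccc1OC`, C2 is the terminal carbon and carries one hydrogen, and C8 carries a methylene group. That methylene links the triple bond to a benzene ring, and a methoxy group sits on the ring carbon next to the one bearing the methylene. Nitrous oxide `[N-:7]=[N+:3]=[O:9]` is a chain of three atoms: N7 at one end, N3 in the middle and O9 at the other end. As drawn, N7 bears the negative formal charge and N3 the positive one. Two bonds form: O9-C2 joins the oxygen end of the chain to the terminal alkyne carbon, and N7-C8 joins the nitrogen end to the carbon bearing the methylene. C2-C8 is a triple bond in the alkyne and a ring bond in the product `COc1ccccc1C[c:8]1[cH:2][o:9][n:3][n:7]1`. That product has a new five-membered ring of C8, N7, N3, O9 and C2, drawn with no formal charges. C2 now bears O9 and its hydrogen, and C8 bears N7 and the methylene.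

In the steps of this class two molecules meet at the saddle point; either barrier is a height above the separated molecules; energies, harmonic frequencies and geometries are from B3LYP-D3(BJ)/def2-SVP, gas phase. Zero-point energy is what a molecule's vibrations keep at absolute zero; a barrier takes in its change from starting point to saddle point. This step has an electronic barrier of 22.6 kcal/mol; with zero-point energy it stands at 23.2 kcal/mol: a correction of +0.6 kcal/mol. Four in five corrections among 119 counted steps of this class fall between +0.5 kcal/mol and +0.7 kcal/mol; the median is +0.6 kcal/mol; the step told here lies inside that range. The class's lesson for a further step: electronic barrier plus 0.6 kcal/mol for the barrier with zero-point energy; a margin of 0.1 kcal/mol covered at least four in five counted steps. Applied here the rule yields 23.2 kcal/mol, the calculation 23.2 kcal/mol; that leaves 0.0 kcal/mol, which is inside the margin.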